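The question: for `CO[C:4]1([OH:5])C[CH:7]1C.O=[C:9]=[NH:8]>>CO[C:4](C[CH:7](C)[C:9](=O)[NH2:8])=[O:5]`, how high is the barrier, and what does the transition state look like?

The forecaster thought of a six-centre group transfer on seeing these structures, with a three-membered ring unravelling onto the isocyanate. Partner A is `CO[C:4]1([OH:5])C[CH:7]1C`, which bears H5, C4, O5 and C7, and partner B is `[NH:8]=[C:9]=O`, which bears N8 and C9. The ring of partner A holds three carbon atoms; C4 bears the methoxy and hydroxyl groups, and C7 bears the methyl group. The hydroxyl group is O5 with its hydrogen H5, and partner B offers N8 and its central carbon C9. Set side by side, the two ends of the reaction demand these changes: C7-C9 and N8-H5 form, C7-C4 and O5-H5 break, C4-O5 rises to a double bond, and C9-N8 drops to a single bond.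

The forecaster pictured H5, O5, C4, C7, C9 and N8 as a cyclic array much like a retro-ene transition state. The forecaster reasoned that opening the ring and creating the ester and amide groups would give a large driving force. The forecaster concluded that the transition state would be early because the product side should lie so much lower in energy. The forecaster thought the hydrogen shift to nitrogen intrinsically easy. Breaking a carbon-carbon bond alongside that shift should still cost something. The isocyanate would also have to bend and take up a specific orientation. The forecaster reasoned that these two costs would make up the barrier. The forecaster expected C7-C4 to be stretched to a limited degree at such a transition state. N8-H5 should still be long there, with the hydrogen still on oxygen.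

The calculation now takes these questions in turn. The path runs in one stage. The height of the climb comes next, and what follows is electronic energy at B3LYP-D3(BJ)/def2-SVP in the gas phase wherever nothing else is named, with each barrier counted from the separated molecules. The calculation gives a 26.7 kcal/mol barrier in electronic energy above the separated molecules at B3LYP-D3(BJ)/def2-SVP in the gas phase. The blind forecast of 29.0 kcal/mol for the barrier in electronic energy above the separated molecules at B3LYP-D3(BJ)/def2-SVP in the gas phase lies 2.3 kcal/mol over the calculated value.

The ring bond is the next thing to look at. Partner A enters with a C7-C4 distance of 1.50 Å at the reactant end of the path, and the optimised saddle point has a C7-C4 distance of 1.89 Å at the transition state. The forecast of 1.98 Å for C7-C4 is 0.09 Å longer than the calculated value and counts as a hit. On the nitrogen side, the saddle point has an N8-H5 distance of 1.52 Å, and the path ends with an N8-H5 distance of 1.01 Å at the product end of the path. The blind forecast of 1.48 Å for N8-H5 at the transition state is 0.04 Å shorter than the calculated value and counts as a hit. The new carbon-carbon contact shows a C7-C9 distance of 2.29 Å, set against a C7-C9 distance of 1.53 Å at the product end of the path. The hydroxyl group starts with an O5-H5 distance of 0.98 Å at the reactant end of the path and then reaches an O5-H5 distance of 1.05 Å at the transition state.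

For what comes next, by bond order is meant the Wiberg bond order in the IAO basis, by charge the IAO charge. Which way does charge move between the partners? The frontier orbitals of the separated molecules come into it here: the gap from the HOMO of partner A to the LUMO of partner B, 7.0 eV, is smaller than the gap from the HOMO of partner B to the LUMO of partner A, 9.9 eV. In the calculation, partner A has given up 0.18 e of charge at the transition state, and partner B has taken up 0.18 e of charge at the transition state.

The bonds themselves remain. Among the new bonds, the bond order of C7-C9 at the transition state, 0.29, and that of N8-H5, 0.25, are about the same. Among the bonds that break, the bond order of C7-C4 at the transition state, 0.48, is smaller than that of O5-H5, 0.61. The two bonds that change order show a bond order of 1.19 for C4-O5 at the transition state and a bond order of 1.67 for C9-N8. On the carbon skeleton, C7-C4 stands at 50% of its change in bond order, and C7-C9 stands at 31% of its change in bond order. For the two bonds to hydrogen, N8-H5 stands at 23% of its change in bond order, and O5-H5 stands at 24% of its change in bond order. At the transition state, C7-C4 is further along than O5-H5, and at the transition state, N8-H5 is less advanced than C7-C4. Across the whole reacting ring, the four forming and breaking bonds have made 32% of their change in bond order on average at the transition state. The blind forecast that the transition state would be early holds: the transition state is early. On the same geometries the more reliable ωB97M-V/def2-TZVP gives this step a barrier of 34.4 kcal/mol.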